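Which number do I quote as the barrier of this step, when the same saddle point seems to carry several?

Good question, and we begin with the bonds, reading them off the reaction as drawn: `Clc1ccccc1-c1cc[c:7]([N:3]=[N+:6]=[N-:5])[n:9]c1>>Clc1ccccc1-c1cc[c:7]2[n:3][n:6][n:5][n:9]2c1`. On the left, the chain N3, N6, N5 hangs from C7, and N9 is the ring atom next to C7. On the right, N9-N5 is a new bond, the one bond that has to form. Nothing has to break: N3 stays on C7, and N5 stays on N6. C7-N3 gains double-bond character. The product, as drawn, has a new five-membered ring fused to the six-membered one.

So three questions are open. How high is the saddle point? From which minimum does the count start? How far do the method and the medium move the number?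

As drawn, from left to right, this step is an azide-tetrazole ring closure.

Before any energy, we fix the convention: barriers are counted from the reactant at its lowest located minimum; unless something else is named they are given in electronic energy, in the gas phase, at ωB97M-V/def2-TZVP//B3LYP-D3(BJ)/def2-SVP. For this step, the calculation finds a 20.1 kcal/mol barrier in electronic energy above the reactant at its lowest located minimum at ωB97M-V/def2-TZVP//B3LYP-D3(BJ)/def2-SVP in the gas phase.

Now take the starting point of the count. The path has a minimum of its own at its beginning. Measured from that point, the step has a 20.1 kcal/mol barrier in electronic energy above the minimum at the reactant end of the path at ωB97M-V/def2-TZVP//B3LYP-D3(BJ)/def2-SVP in the gas phase.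

Next, keep the structures and change the method used for the energy. With the saddle point and the minima on both sides kept as optimised at B3LYP-D3(BJ)/def2-SVP, the barrier in electronic energy above the reactant at its lowest located minimum in the gas phase comes to 20.6 kcal/mol at B3LYP-D3(BJ)/def2-SVP, 21.2 kcal/mol at M06-2X/6-31G(d), 20.8 kcal/mol at PBE0-D3(BJ)/def2-SVP and 20.1 kcal/mol at ωB97M-V/def2-TZVP. Set against the method of the geometries, going from B3LYP-D3(BJ)/def2-SVP to M06-2X/6-31G(d)//B3LYP-D3(BJ)/def2-SVP, in electronic energy in the gas phase, moves the barrier, counted from the reactant at its lowest located minimum, by 0.6 kcal/mol, which counts as about the same. In the same way, going from B3LYP-D3(BJ)/def2-SVP to PBE0-D3(BJ)/def2-SVP//B3LYP-D3(BJ)/def2-SVP, in electronic energy in the gas phase, moves the barrier, counted from the reactant at its lowest located minimum, by 0.2 kcal/mol, which counts as about the same.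

The last thing to vary is the surrounding medium, and here we have two solvents with two models each. For the first solvent, going from the gas phase to a conductor-like polarizable continuum model of acetonitrile at B3LYP-D3(BJ)/def2-SVP, in electronic energy, lowers the barrier, counted from the reactant at its lowest located minimum, by 1.4 kcal/mol. With its second model, going from the gas phase to the SMD (solvation model based on density) continuum model of acetonitrile at B3LYP-D3(BJ)/def2-SVP, in electronic energy, lowers the barrier, counted from the reactant at its lowest located minimum, by 2.2 kcal/mol. Turning to the other solvent, going from the gas phase to a conductor-like polarizable continuum model of toluene at B3LYP-D3(BJ)/def2-SVP, in electronic energy, moves the barrier, counted from the reactant at its lowest located minimum, by 0.7 kcal/mol, which counts as about the same. With its second model, going from the gas phase to the SMD (solvation model based on density) continuum model of toluene at B3LYP-D3(BJ)/def2-SVP, in electronic energy, lowers the barrier, counted from the reactant at its lowest located minimum, by 1.4 kcal/mol.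

Finally, where does the step lead? This step has a 1.6 kcal/mol reaction energy in electronic energy between the minima at the two ends of the path at B3LYP-D3(BJ)/def2-SVP in the gas phase. The closure has a -4.3 kcal/mol reaction energy in electronic energy between the minima at the two ends of the path at ωB97M-V/def2-TZVP//B3LYP-D3(BJ)/def2-SVP in the gas phase.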